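Look first at the groups around the reacting atoms in `COC[C:8](=[O:9])[CH2:2][B:4](OC)OC>>COC[C:8]([O:9][B:4](OC)OC)=[CH2:2]`. The step drawn here, read from left to right, is a 1,3-shift of boron from carbon to oxygen in an alpha-boryl ketone. What do you have on the left? A ketone: C8 carries O9 by a double bond, and its two carbon neighbours are C2 and the methylene of a methoxymethyl group. What sits on C2? Two hydrogens and B4. And on B4? Two methoxy groups, each bound through its oxygen, with C2 as the third neighbour of boron. Now take the right side, an isomer of the left. You are looking at an alkene with a methylene end: C2 bears two hydrogens and has C8 as its one heavy neighbour. C8 carries the methoxymethyl group and O9, and O9 links C8 to B4. What does boron have around it here? Three oxygen neighbours, namely O9 and the two methoxy oxygens, and no carbon. Which bonds are new, and which are gone? B4-O9 forms, and B4-C2 breaks. C8-O9 drops to a single bond. C2-C8 rises to a double bond. Each reaction energy is taken between the reactant and the product, each at its lowest located minimum; the comparison is of electronic energies in the gas phase; one set of geometries, optimised at B3LYP-D3(BJ)/def2-SVP, serves both levels. For this step the calculation gives a reaction energy of -15.6 kcal/mol at M06-2X/def2-TZVP and of -12.0 kcal/mol at ωB97M-V/def2-TZVP; the shift is +3.6 kcal/mol. Over 68 counted steps of this class, shifts run from +2.5 kcal/mol to +3.6 kcal/mol in eight cases of ten, with a median of +2.8 kcal/mol; this step is among those counted and lies at the upper end of that span. Given a further step of the class, the reaction energy at ωB97M-V/def2-TZVP is estimated as the one at M06-2X/def2-TZVP plus 2.8 kcal/mol, allowing 0.8 kcal/mol, as far as that span reaches from the median; that margin is on the change of level alone. Worked on this step, -15.6 kcal/mol plus 2.8 kcal/mol makes -12.8 kcal/mol; at ωB97M-V/def2-TZVP the calculation gives -12.0 kcal/mol; the difference, 0.8 kcal/mol, is inside the margin.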